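What can be read off the drawn structures before any energy is named? `[CH2:7]=[CH:1][O:2][C@@H:4]([CH:3]=[CH2:5])C(F)(F)C(F)(F)F` and `[CH2:7]=[CH:1][O:2][C@@H:4]([CH:3]=[CH2:5])c1ccncc1` share one skeleton: a vinyl group on O2, and on C4 the oxygen, a vinyl arm through C3 and one further group. That group is pentafluoroethyl in one member and 4-pyridyl in the other. It sits directly on a reacting atom, and that atom loses a bond: O2-C4 breaks. At the other end of the chain C7-C5 forms, and the reacting atoms make a boat-shaped ring of six atoms at the transition state.

What might such a change do? The forecaster reasoned that positive character would gather on C4 as O2-C4 breaks. It thought that the 4-pyridyl ring could spread that character through its pi system. It reasoned that the pentafluoroethyl group would offer no pi system and would pull electron density from C4. The forecaster concluded that the 4-pyridyl member should have the lower barrier. The forecaster guessed a value for the gap by which that member would lie below the other.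

The level is ωB97M-V/def2-TZVP//B3LYP-D3(BJ)/def2-SVP in the gas phase and the energies are given in electronic energy, unless something else is named; a barrier is counted from the reactant at its lowest located minimum. The blind forecast that the 4-pyridyl member would have the lower barrier holds: the barrier in electronic energy above the reactant at its lowest located minimum at ωB97M-V/def2-TZVP//B3LYP-D3(BJ)/def2-SVP in the gas phase for the 4-pyridyl member, 35.8 kcal/mol, is lower than that for the pentafluoroethyl member, 38.1 kcal/mol. Concerning the size of the gap, the blind forecast of 5.0 kcal/mol for the gap by which the 4-pyridyl member would lie below the other, both barriers taken in electronic energy above the reactant at its lowest located minimum at ωB97M-V/def2-TZVP//B3LYP-D3(BJ)/def2-SVP in the gas phase, came out 2.7 kcal/mol too large.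

What does the exchange of groups on C4 do to the barrier? The barrier in electronic energy above the reactant at its lowest located minimum at ωB97M-V/def2-TZVP//B3LYP-D3(BJ)/def2-SVP in the gas phase of the pentafluoroethyl member lies 2.3 kcal/mol above that of the 4-pyridyl member.

What has to be known about each transition state? The group stands on C4. The bond to ask about next is O2-C4. O2-C4 at the transition state of the 4-pyridyl member, 2.01 Å, is longer than that bond at the transition state of the pentafluoroethyl member, 1.97 Å. The bond orders are of Wiberg's kind, in the IAO basis, at B3LYP-D3(BJ)/def2-SVP. How far has O2-C4 come in its change? The share of its change in bond order that O2-C4 has made at the transition state of the 4-pyridyl member, 62%, and that at the transition state of the pentafluoroethyl member, 59%, are about the same.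

Now the bond that forms at the other end: how far has C7-C5 come? The share of its change in bond order that C7-C5 has made at the transition state of the pentafluoroethyl member, 29%, is larger than that at the transition state of the 4-pyridyl member, 21%.

What is the sequence inside each structure? At the transition state of the 4-pyridyl member, O2-C4 is further along than C7-C5. At the transition state of the pentafluoroethyl member, C7-C5 is less advanced than O2-C4. And where on the path do these structures stand? The transition state is central in both members.

Both products are drawn with C1-O2 as the double bond of an aldehyde and C4-C3 as a trans double bond carrying the group, while C7-C1 and C3-C5 have dropped from double to single bonds. How does the step end in energy? The reaction energy in electronic energy between the separate, relaxed molecules of the two sides at ωB97M-V/def2-TZVP//B3LYP-D3(BJ)/def2-SVP in the gas phase for the 4-pyridyl member, -19.8 kcal/mol, and that for the pentafluoroethyl member, -20.6 kcal/mol, are about the same.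

One distance is still open: how long is C7-C5 in each structure? C7-C5 at the transition state of the pentafluoroethyl member, 2.44 Å, is shorter than that bond at the transition state of the 4-pyridyl member, 2.60 Å.

Does the barrier go along with the C7-C5 distance here?

In this pair the lower barrier in electronic energy above the reactant at its lowest located minimum at ωB97M-V/def2-TZVP//B3LYP-D3(BJ)/def2-SVP in the gas phase goes with the longer C7-C5 distance at the transition state.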